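How far along its path does the saddle point of this step lie, and does the step go with its class?

Good question, and we can take it slowly. Start at the reactant end of the path, before any bond has started to change. The step as drawn is `COC(=O)C[C:7](=[O:6])[CH:5]=[C:3]=[O:1].C[CH:4]=[O:2]>>COC(=O)C[C:7]1=[CH:5][C:3](=[O:1])[O:2][C@H:4](C)[O:6]1`. As drawn, from left to right, this step is a [4+2] cycloaddition of an alpha-oxoketene with a carbonyl compound to a 1,3-dioxin-4-one.

Let us read the two partners atom by atom. In the chain-shaped partner, the ketene unit stands at one end: O1 is double-bonded to C3, and C3 is double-bonded to C5. C3 carries nothing beyond those two double bonds. C5 bears one hydrogen and is singly bonded to C7. C7 is a ketone carbon, double-bonded to O6. It also bears a methylene group, and that methylene carries a methyl ester group. The ester group therefore stands next to the reacting atoms, on the neighbouring methylene, and takes no part in the bond changes as drawn.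

The other partner is acetaldehyde. Its carbon, C4, is double-bonded to O2 and bears one hydrogen and a methyl group.

Now look at what must change between the two sides of the scheme. Two bonds form, and each joins one partner to the other. O6-C4 forms between the ketone oxygen and the aldehyde carbon. C3-O2 forms between the ketene carbon and the aldehyde oxygen.

The bonds already present rearrange as well. C7-C5 rises to a double bond. O6-C7 drops to a single bond. C5-C3 drops to a single bond. C4-O2 drops to a single bond.

The product holds a six-membered ring. Going round it, one meets C7, C5, C3, O2, C4 and O6, and then C7 again. In that ring C3 carries O1 as its carbonyl oxygen. C5 still bears its one hydrogen, and C7 still bears the methylene group with its methyl ester group. C4 keeps its methyl group and its hydrogen, and it is now bonded to both O2 and O6.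

Counted from the complex of the two partners, the energies are electronic, at B3LYP-D3(BJ)/def2-SVP in the gas phase; how far a bond has come is measured by the share made of its change in Wiberg bond order from end to end of the path. 6.5 kcal/mol up to the saddle point, -23.8 kcal/mol from end to end of the path. At the saddle point O6-C4 measures 2.21 Å (bond order 0.16) and C3-O2 measures 2.01 Å (bond order 0.26). The 136 steps of its class, computed alike, have a median of 24% for how far the two forming bonds have come at the saddle point, and eight of ten lie between 19% and 32%; here it is 21% on the mean: this step lies inside that span. Cut in two at their median reaction energy, -22.6 kcal/mol, these steps part so: the more downhill half has its saddle points at a median of 22%, the other half at 27%: in this class the bonds have come less far at the saddle points of the more downhill steps; this step is of the more downhill half. The 154 classes computed alike, cut in three by their median reaction energies: in the most downhill third (-108.0 kcal/mol to -35.0 kcal/mol) the classes' saddle points lie at a median of 26%, in the middle third at 39%, in the third at the uphill end (-10.0 kcal/mol to +38.3 kcal/mol) at 51%; this step's class, at -22.6 kcal/mol, is of the middle third; for related steps textbooks know this direction, the more downhill the earlier the saddle point, as the Hammond postulate. In this step's class the bonds have come within 8 points of the class's median in eight of ten or more of the steps: so much to allow for on a next step of the class; less far the more downhill that next step is.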